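What can be read off the drawing before any number is asked for? The reactant is `C/C=C(/C)C(C)C(C)N`, with labels `C/[CH:5]=[C:4](/C)[CH:9](C)[CH:3](C)[NH2:6]`. C5 is the outer carbon of the alkene and bears a methyl group and a hydrogen. C4, its partner in the double bond, carries a methyl group and is joined to C9. C9 has a methyl group of its own and is joined to C3, which bears another methyl group and the amine nitrogen N6. H6 is one of the hydrogens on N6. The products are the alkene `C/C=C(/C)CC` and the imine `[H]/N=C\C`.

Which bonds have to change to get there? C5-H6 forms. N6-H6 breaks, and C9-C3 breaks. C3-N6 rises to a double bond, C9-C4 rises to a double bond, and C4-C5 drops to a single bond. At the transition state the reacting atoms form a ring of six atoms.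

What would one expect from the structures alone? The forecaster reasoned that no ion or radical intermediate is plausible without something to stabilise charge, so it expected a single transition state and a path in one stage. The forecaster judged the exchange of bonds to be uphill, so the transition state should lie late. The forecaster thought that the methyl groups on C3, C9 and C4 would lower the cost, and it reasoned that the bond from nitrogen to hydrogen should be cheaper to give up than one from carbon. Within the hydrogen transfer, the forecaster expected N6-H6 to change before C5-H6, since nitrogen would release the hydrogen as its lone pair turns to C3.

Two conventions have to be known before the path can be read. On energies, what follows is electronic energy at B3LYP-D3(BJ)/def2-SVP in the gas phase wherever nothing else is named, with each barrier counted from the minimum at the reactant end of the path. On bonding, the bond orders are of Wiberg's kind, in the IAO basis.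

Where do the three forming and breaking bonds stand at the start of the stretch? Look at the gap between C5 and H6 and at the link between C9 and C3: 1% into the stretch of the path in which the bonds change, the electronic energy at B3LYP-D3(BJ)/def2-SVP in the gas phase stands at 16.0 kcal/mol above the minimum at the reactant end of the path; C5-H6 is 2.17 Å long (bond order 0.02), N6-H6 is 1.02 Å long (0.90), C9-C3 is 1.76 Å long (0.85).

The next thing to look at is the top of the profile, with the same three bonds. There, 62% into that stretch the energy stands at 44.9 kcal/mol; C5-H6 is 1.46 Å long (bond order 0.37), N6-H6 is 1.25 Å long (0.52), C9-C3 is 2.39 Å long (0.29).

How high is the climb, then? The path's own answer is a 44.9 kcal/mol barrier in electronic energy above the minimum at the reactant end of the path at B3LYP-D3(BJ)/def2-SVP in the gas phase. A second level on the same geometry yields a 53.4 kcal/mol barrier in electronic energy above the minimum at the reactant end of the path at ωB97M-V/def2-TZVP//B3LYP-D3(BJ)/def2-SVP in the gas phase. Against the first of these, the blind forecast of 38.0 kcal/mol for the barrier in electronic energy above the minimum at the reactant end of the path at B3LYP-D3(BJ)/def2-SVP in the gas phase lies 6.9 kcal/mol under the calculated value.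

Where along the bond changes does that top lie? The blind forecast that the transition state would be late does not hold: judged by how far the bond changes have come, the transition state is central.

Is there any break in the course of the path? On its shape, the forecast that the path would run in one stage holds: the path has a single stage.

What remains is the sequence within the hydrogen transfer. N6-H6 and C5-H6 are about equally far along at the transition state. The blind forecast that N6-H6 would change before C5-H6 along the path stays open: the calculation does not settle it.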